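Student: When `CC(=O)C=[N+]=[N-]` meets `C#CCN(C)C(C)=O`, which alkyne carbon ends up on the diazo carbon, and how high is the barrier each way?

Tutor: Start with the labelled drawings and look at what sits on each reacting atom. In `CC(=O)[CH:5]=[N+:8]=[N-:2]` the chain of reacting atoms runs C5, N8, N2. C5 carries one hydrogen and an acetyl group, N8 carries the positive formal charge, and N2 is the bare end of the chain with the negative formal charge. In `CC(=O)N(C)C[C:4]#[CH:1]` the reacting atoms are the two ends of the triple bond. C1 carries a hydrogen and nothing else. C4 carries a methylene group, and that methylene leads on to an amide nitrogen bearing a methyl group and an acetyl group. Each partner therefore has one substituted reacting end and one bare reacting end, and two pairings are possible.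

On the substituted carbon at nitrogen path, C5-C1 forms and N2-C4 forms: `CC(=O)[CH:5]=[N+:8]=[N-:2].CC(=O)N(C)C[C:4]#[CH:1]>>CC(=O)N(C)C[C:4]1=[CH:1][C@H:5](C(C)=O)[N:8]=[N:2]1`. In the ring drawn there, C4 is bonded to N2 and C1 is bonded to C5. On the substituted carbon at carbon path, C5-C4 forms and N2-C1 forms: `CC(=O)[CH:5]=[N+:8]=[N-:2].CC(=O)N(C)C[C:4]#[CH:1]>>CC(=O)N(C)C[C:4]1=[CH:1][N:2]=[N:8][C@@H:5]1C(C)=O`. In this ring the acetyl group and the methylene arm sit on neighbouring ring atoms, and C1 with its hydrogen is bonded to N2. Either product has a ring of five atoms: C4, C1, C5, N8 and N2. In both, C5-N8 drops to a single bond and C1-C4 drops from triple to double.

What would one expect from these drawings alone? The forecaster reasoned that C5 would be the nucleophilic end of the diazo chain and that C1 would carry the larger coefficient of the accepting orbital. The forecaster inferred that the strongest bonding interaction should then lie between C5 and C1. The forecaster pictured the two substituted ends C5 and C4 approaching each other directly on the other pairing and expected that to burden the forming bond. In the forecaster's view the substituted C4 facing the small nitrogen end should let both forming bonds develop freely. The forecaster expected that the substituted carbon at nitrogen path would have the lower barrier.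

The setting, unless another is named: electronic energy, ωB97M-V/def2-TZVP//B3LYP-D3(BJ)/def2-SVP, the gas phase, with a barrier measured from the separated molecules. The blind forecast that the substituted carbon at nitrogen path would have the lower barrier does not hold: the barrier in electronic energy above the separated molecules at ωB97M-V/def2-TZVP//B3LYP-D3(BJ)/def2-SVP in the gas phase on the substituted carbon at carbon path, 15.9 kcal/mol, and that on the substituted carbon at nitrogen path, 16.5 kcal/mol, are about the same. Put as a gap between the two paths, the barrier in electronic energy above the separated molecules at ωB97M-V/def2-TZVP//B3LYP-D3(BJ)/def2-SVP in the gas phase of the substituted carbon at nitrogen path and that of the substituted carbon at carbon path lie 0.6 kcal/mol apart, which counts as about the same. The substituted carbon at carbon path and the substituted carbon at nitrogen path lie too close to name a winner.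

Now to the transition states themselves, beginning with what they share. In each, the reacting atoms form a ring of five atoms, and the carbonyl group on C5 is s-trans, with its oxygen on the side of its bond to C5 away from the double bond C5-N8. Two terms are needed here: by bond order is meant the Wiberg bond order in the IAO basis, by charge the IAO charge, at B3LYP-D3(BJ)/def2-SVP. As for the position along the path, the transition state is early in both paths. Set side by side, the two paths are about the same in the mean share of their change in bond order that the two forming bonds have made, the charge on C5 and the charge on N2, all at the transition state.

What differs, then? How evenly do the two forming bonds advance? Here the synchronicity at the transition state of the substituted carbon at carbon path, 0.96, is larger than that at the transition state of the substituted carbon at nitrogen path, 0.88. C5-C4 and N2-C1 are about equally far along at the transition state of the substituted carbon at carbon path.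

Next, look at the alkyne carbons. They carry a charge of -0.06 e on C4 at the transition state of the substituted carbon at nitrogen path and a charge of -0.24 e on C1. Across the fork they carry a charge of -0.06 e on C4 at the transition state of the substituted carbon at carbon path and a charge of -0.24 e on C1.

Past the saddle points come the two products, `CC(=O)[C@H]1C=C(CN(C)C(C)=O)N=N1` and `CC(=O)[C@H]1N=NC=C1CN(C)C(C)=O`, and the reaction energy in electronic energy between the separate, relaxed molecules of the two sides at ωB97M-V/def2-TZVP//B3LYP-D3(BJ)/def2-SVP in the gas phase on the substituted carbon at nitrogen path, -51.4 kcal/mol, is higher than that on the substituted carbon at carbon path, -55.1 kcal/mol.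

For the level that produced the geometries, the barrier in electronic energy above the separated molecules at B3LYP-D3(BJ)/def2-SVP in the gas phase on the substituted carbon at nitrogen path, 13.3 kcal/mol, is higher than that on the substituted carbon at carbon path, 10.5 kcal/mol.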